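Which bonds have to be made and broken in `C[CH:3]1O[C:8](N)=[N:7][C:5]1=O>>C[CH:3]1O[C:8]1(N)[N:7]=[C:5]=O`, and what barrier does the step have?

C3-C8 has to form and C3-C5 has to break. In this step a carbon-carbon bond forms, a carbon-carbon bond breaks, a carbon-nitrogen single bond becomes a double bond and a carbon-nitrogen double bond becomes a single bond; the steps of its class, steps that start from one molecule, taken from two public data sets and computed anew, all share this pattern of bonds between the same elements. Of a structure only the changing bonds, and which of them have an atom in common, decide on membership; 10 non-hydrogen atoms is the largest member's size.

The starting molecule is a five-membered ring of C3, a ring oxygen, C8, N7 and C5. C3 carries a methyl group and a hydrogen and is bonded to the ring oxygen and to C5. C8 carries an amino group, is bonded to the ring oxygen and has its double bond to N7. C5 is a carbonyl carbon, bonded to N7 and to C3. In the step, C5-N7 rises to a double bond and C8-N7 drops to a single bond. At the saddle point, the reacting atoms C3, C5, N7 and C8 form a ring of four atoms. What is new in the product is a three-membered ring of C3, the oxygen and C8. C3 now bears the methyl group, the hydrogen, the oxygen and C8, and C8 bears the amino group, the oxygen, C3 and N7. C5 now has two double bonds, one to N7 and one to its oxygen.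

One level throughout, B3LYP-D3(BJ)/def2-SVP, gas phase, geometries and harmonic frequencies included; in this class one molecule passes through the saddle point; each barrier is taken from the minimum at the reactant end of the path. The energy that vibrations keep at absolute zero, the zero-point energy, differs between starting point and saddle point: that difference is added to the electronic barrier. The electronic barrier of this step, 76.7 kcal/mol, becomes 73.9 kcal/mol with zero-point energy: the correction amounts to -2.8 kcal/mol. Among 139 steps of this class the correction runs from -3.7 kcal/mol to -1.7 kcal/mol in four cases of five, with -2.6 kcal/mol as its median; the step told here lies inside that range. The rule to carry over: electronic barrier less 2.6 kcal/mol gives the barrier with zero-point energy, within 1.1 kcal/mol for at least four in five counted steps. Here: 74.1 kcal/mol with the median correction, 73.9 kcal/mol by the calculation: 0.2 kcal/mol apart, inside the margin.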